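Let us put the step on the board: `c1cc(F)ccc1/[N:2]=[CH:9]/[C@@H](C)C(=O)CCCCCCC.[C@@H]1([C:8]([OH:4])=O)CCC[N:1]1[C:7]1=[CH:10]COCC1>>C1[C@@H:10](/[C:7](CCO1)=[N+:1]1\[C@H]([C:8](=O)[O-:4])CCC1)[C@H:9]([C@@H](C)C(CCCCCCC)=O)[NH:2]c1ccc(F)cc1`. In the substrate, C9 carries one hydrogen and is double-bonded to N2, and N2 carries a fluorophenyl ring. The carbon next to C9 bears a methyl group and the ketone with its long alkyl chain. In the pyranone proline enamine, C10 is double-bonded to C7, and C7 carries N1, the nitrogen of the proline ring. The carboxylic acid group on that ring has C8 as its carbon, and its O4 carries H4.

Which bonds change? Between the two sides, C9-C10 forms, N2-H4 forms and H4-O4 breaks. C7-C10 falls to a single bond, N1-C7 rises to a double bond, and C9-N2 falls to a single bond. In the product, N1 bears a positive formal charge and O4 a negative one.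

What happens here is an addition of a proline enamine to an imine.

How high is the barrier of this step? How far does that number depend on the kind of energy we quote, and on where we place its zero?

We agree on one convention: barriers start from the separated molecules, in gas-phase electronic energy, unless noted. A neural network potential named OrbMol v2 yielded the energies and coordinates. For our step the computation returns a 10.1 kcal/mol barrier in electronic energy above the separate molecules. The path was followed from a single initial conformer.

Now we leave bare electronic energy for free energy. The treatment of low modes after Grimme gives each vibration an entropy between that of a harmonic oscillator and that of a free rotor, closer to the rotor the softer the vibration, while zero-point energy and enthalpy stay harmonic. For the same saddle point we now write down a 27.9 kcal/mol barrier in free energy (298 K and 1 atm, Grimme's treatment of low modes) above the isolated molecules. On the scale of free energy, the barrier counted from the separated molecules is 17.8 kcal/mol higher than in electronic energy.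

From where do we count? The two partners can stand apart, or they can sit together as one pair, and each arrangement offers a zero of its own. For the pair, the electronic count comes to a 19.2 kcal/mol barrier in electronic energy above the partners' complex. The electronic barrier is 9.1 kcal/mol higher from the partners' complex than from the separated molecules. The free-energy count for the pair comes to a 22.4 kcal/mol barrier in free energy above the partners' complex.

And the product? This step has a reaction energy that comes to 5.7 kcal/mol in electronic energy between the two end minima (from the complex, not from the isolated molecules). The potential imitates ωB97M-V with def2-TZVPD. The energy of the saddle point was lowered by three tenths of a kcal/mol, to match DFT on related steps.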